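The forecaster judged the methoxy group on the alkene to be the controlling substituent as soon as the two structures were in view. The step under discussion is `C[Si](C)(C)C[N:1]=[N+:8]=[N-:9].CO[CH:6]=[CH2:4]>>CO[C@@H:6]1[N:9]=[N:8][N:1](C[Si](C)(C)C)[CH2:4]1`. As drawn, from left to right, this step is a 1,3-dipolar cycloaddition of an azide to an alkene. Partner A is `C[Si](C)(C)C[N:1]=[N+:8]=[N-:9]`, which bears N1, N8 and N9, and partner B is `[CH2:4]=[CH:6]OC`, which bears C4 and C6.

The drawing alone settles a good deal. Partner A is a chain of three nitrogens, and N1, at one end of that chain, carries the trimethylsilylmethyl group. Partner B has a double bond between two carbons: C6 carries the methoxy oxygen, while C4 is the terminal methylene. Two bonds form, N1-C4 and N9-C6. In the drawn product N1 is bonded to C4 and N9 to C6, so a five-membered ring closes, made up of C4, C6, N9, N8 and N1. C4-C6 drops to a single bond, and N1-N8 drops to a single bond as well.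

The forecaster reasoned that the methoxy group would push electron density onto C4 and make it the nucleophilic end of the double bond. It mistook N1 for the more electrophilic end of the azide and N9 for the more nucleophilic one, whereas in an azide the substituted nitrogen is the nucleophilic end and the terminal nitrogen the electrophilic one. On that mistaken premise, the best orbital match should lie between C4 and N1. The forecaster expected C6 to be the less nucleophilic carbon, and it expected that carbon to accommodate partial positive charge through the methoxy oxygen. At the transition state, N1-C4 should be clearly the shorter of the two forming bonds, while N9-C6 should stay appreciably longer.

The height of the barrier was a separate line of thought. The forecaster thought this step intrinsically slow, with an electronic barrier of its own to overcome. It reasoned that uniting two molecules would cost translational and rotational freedom and would add to that barrier in free energy. The methoxy group should lower the electronic part somewhat through better-matched frontier orbitals, but the forecaster assumed that this relief would be partial. On the position of the transition state, the forecaster judged that both forming distances would remain well short of the final ring bonds, and it concluded that the transition state would sit in the middle of the path.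

With those expectations laid out, the account passes to the calculation. Here the level is M06-2X/def2-TZVP//B3LYP-D3(BJ)/def2-SVP in the gas phase, energies are told in free energy (harmonic, 1 atm) and a barrier is measured from the separated molecules, save where something else is named. How high is the step? In the calculation, with the saddle point and the minima on both sides kept as optimised at B3LYP-D3(BJ)/def2-SVP, the barrier in free energy (harmonic, 1 atm) above the separated molecules in the gas phase comes to 29.3 kcal/mol at B3LYP-D3(BJ)/def2-SVP, 35.8 kcal/mol at M06-2X/6-311+G(d,p), 36.6 kcal/mol at ωB97M-V/def2-TZVP, 34.0 kcal/mol at ωB97X-D/def2-SVP and 39.2 kcal/mol at M06-2X/def2-TZVP. The blind forecast of 30.0 kcal/mol for the barrier in free energy (harmonic, 1 atm) above the separated molecules at M06-2X/def2-TZVP//B3LYP-D3(BJ)/def2-SVP in the gas phase was 9.2 kcal/mol too low. Between the two sides of the step stands a reaction energy of -10.8 kcal/mol between the separate, relaxed molecules of the two sides, in free energy (harmonic, 1 atm) at M06-2X/def2-TZVP//B3LYP-D3(BJ)/def2-SVP in the gas phase. The path runs in one stage.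

The geometry of the highest point comes next. The optimised structure has an N1-C4 distance of 2.10 Å at the transition state. The forecast of 2.08 Å for N1-C4 was 0.02 Å too short, which counts as a hit. The same structure has an N9-C6 distance of 2.19 Å. The forecast of 2.38 Å for N9-C6 was 0.19 Å too long. For reference, the closed ring has an N1-C4 distance of 1.46 Å at the product end of the path and an N9-C6 distance of 1.49 Å.

Distances are one measure of progress, and the electronic structure offers another. By bond order is meant the Wiberg bond order in the IAO basis, by charge the IAO charge, at B3LYP-D3(BJ)/def2-SVP. The frontier orbitals of the separate partners come first: the gap from the HOMO of partner A to the LUMO of partner B at B3LYP-D3(BJ)/def2-SVP, 7.2 eV, is larger than the gap from the HOMO of partner B to the LUMO of partner A at B3LYP-D3(BJ)/def2-SVP, 5.5 eV. As for the charge that passes between the two molecules, partner A has taken up 0.08 e of charge at the transition state, and partner B has given up 0.08 e of charge at the transition state.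

How far have the two forming bonds come? The computed structure carries N1-C4 with a bond order of 0.36 at the transition state and N9-C6 with a bond order of 0.34. The bonds of the two partners appear as N1-N8 with a bond order of 1.45, C4-C6 with a bond order of 1.50 and N8-N9 with a bond order of 2.03. N1-C4 stands at 36% of its change in bond order, and N9-C6 stands at 35% of its change in bond order. The two forming bonds have made 36% of their change in bond order on average. The calculation also assigns a synchronicity of 0.98 at the transition state. In terms of progress, at the transition state, N1-C4 and N9-C6 are about equally far along. On the position along the path, the blind forecast that the transition state would be central does not hold: the transition state is early.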